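Start with the groups in the drawn reaction, `FC(F)[C:6]#[N+:9][S-:4].FC(F)(F)[C:1]#[CH:8]>>FC(F)[c:6]1[n:9][s:4][cH:8][c:1]1C(F)(F)F`. As drawn, from left to right, this step is a 1,3-dipolar cycloaddition of a nitrile sulfide to an alkyne.

On the nitrile sulfide, C6 carries a difluoromethyl group, whose carbon holds two fluorines and one hydrogen. C6 is triply bonded to N9, which bears the formal plus charge, and N9 holds S4, a terminal sulfur with the formal minus charge and nothing else attached. The chain C6, N9, S4 therefore has a carbon at one end and a sulfur at the other, and these two ends are the atoms that take on new partners. N9 stays between them and gains no new bond. On the alkyne, C1 carries a trifluoromethyl group and C8 carries one hydrogen, and the triple bond joins C1 and C8.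

Two bonds form. C6-C1 joins the carbon of the nitrile sulfide to the alkyne carbon holding the trifluoromethyl group. S4-C8 joins the sulfur to the alkyne carbon holding the hydrogen. C6-N9 and C1-C8, both triple as drawn, are triple no longer in the product. That product has a new five-membered ring of three carbons, one nitrogen and one sulfur: the sulfur is now bonded to N9 and C8, the difluoromethyl and trifluoromethyl groups stand on the neighbouring ring carbons C6 and C1, and C8 keeps its hydrogen.

Gas phase, electronic energies, barriers from the complex of the two partners; the geometries come from B3LYP-D3(BJ)/def2-SVP. From the separated molecules this step's barrier at B3LYP-D3(BJ)/def2-SVP reads 1.2 kcal/mol; they first bind to a complex 7.1 kcal/mol below them, and from that complex the barriers here are counted. One caution: in a basis of this size each partner borrows the other's basis functions once the two are close, which lowers the complex and the transition state by a few kcal/mol against the separated molecules (basis-set superposition). At B3LYP-D3(BJ)/def2-SVP this step's barrier is 8.3 kcal/mol, at B3LYP-D3(BJ)/def2-TZVP 9.0 kcal/mol: a move by +0.7 kcal/mol. The 363 steps of its class computed alike show +0.5 kcal/mol in the median for that change, eight of ten between -0.4 kcal/mol and +1.0 kcal/mol: this step lies inside that span. Between B3LYP-D3(BJ)/def2-SVP and B3LYP-D3(BJ)/def2-TZVP the class's median move is small, +0.5 kcal/mol: on a next step of this class computed alike it is the allowance that counts: 0.9 kcal/mol around the barrier at B3LYP-D3(BJ)/def2-SVP with the median added, as in eight of ten or more of these steps. For this step the sum is 8.8 kcal/mol and the barrier at B3LYP-D3(BJ)/def2-TZVP 9.0 kcal/mol: 0.2 kcal/mol apart, within the allowance; with nothing added the two barriers lie 0.7 kcal/mol apart; this step is itself among the 363 steps counted.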